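`CC(C)C[C@@H:1](NC(=O)OC(C)(C)C)[C:2](=O)[N:4]1[CH2:7][CH2:5][CH2:3][C@@H:9]([C:6](=O)N2[C@H](C(=O)O)[C@H]2C(=O)O)[CH2:8]1`

We begin with the groups beside the moving part. On N4 sits the carbonyl carbon C2, which leads to C1, and C1 carries an isobutyl group and a tert-butoxycarbonyl-protected amino group. On C9 sits the carbonyl carbon C6, which is bonded to the nitrogen of an aziridine ring, and each ring carbon of that aziridine bears a carboxylic acid. We draw the whole molecule on the board: `CC(C)C[C@@H:1](NC(=O)OC(C)(C)C)[C:2](=O)[N:4]1[CH2:7][CH2:5][CH2:3][C@@H:9]([C:6](=O)N2[C@H](C(=O)O)[C@H]2C(=O)O)[CH2:8]1`

The motion is a piperidine ring leaving its chair. The ring runs from N4 through C7, C5, C3 and C9 to C8, and C8 bonds back to N4. C7 and C8 flank the nitrogen, C8 bridges N4 and C9, and C3, C5, C7 and C8 are plain methylene carbons. Both acyl arms ride on this ring, one on its nitrogen and one on the methine carbon C9. The origin of geometries and energies is a neural network potential, OrbMol v2. The drawing leaves us with questions, and we write them in a column. Is C6 axial or equatorial on C9 at the outset? What shape does the ring reach at the far end of the step? How deep is the pucker at each point? Does the amide link C2-N4 stay flat while the ring folds?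

C6 on C9 is equatorial in the starting chair. The two minima are a chair and a boat-like form. In the chair the ring's puckering amplitude is 0.59 Å, at the transition state 0.62 Å, in the boat-like form 0.77 Å. The twist about C2-N4 (zero when flat) is about 20° at the saddle.

The potential aims to copy ωB97M-V/def2-TZVPD. Now we draw the energy axis beside the column and put the chair at its foot. The measure is gas-phase electronic energy, from the starting minimum, where nothing else is named. The path from the chair passes a saddle point 9.1 kcal/mol above the start in electronic energy, and next to it we write 9.0 kcal/mol as the free energy of activation at 298 K (low modes treated after Grimme). The barrier rests on one starting conformer. The end lies 6.2 kcal/mol above the start in electronic energy. In free energy at 298 K the end lies at 5.2 kcal/mol against the start. We mark a return barrier of 2.9 kcal/mol in electronic energy. The opposite chair lies beyond this step and was not calculated.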